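`Fc1cc(F)cc([S@:2]([CH2:5][CH:6]=[CH2:9])=[O:1])c1`

Bonds to make and break: C9-O1 and C5-S2, in `Fc1cc(F)cc([S@:2]([CH2:5][CH:6]=[CH2:9])=[O:1])c1>>Fc1cc(F)cc([S:2][O:1][CH2:9][CH:6]=[CH2:5])c1`.

The step drawn here, read from left to right, is a [2,3]-sigmatropic rearrangement of an allylic sulfoxide or selenoxide (the Mislow-Evans type).

Reading left to right, C9-O1 forms and C5-S2 breaks. One bond forms and one breaks. S2-O1 drops from a double to a single bond, and the other two changes sit in the carbon chain: C6-C5 rises to a double bond and C9-C6 drops to a single bond, so the double bond of the allyl chain moves over by one position.

Reactant, atom by atom. It is a neutral sulfoxide with no formal charges as drawn. S2 carries three groups: O1, drawn doubly bonded to it; the methylene carbon C5 of the allyl chain; and a difluorophenyl ring. S2 is drawn as a stereocentre. Along the chain, C5 is joined to C6, and C6 is double-bonded to the terminal methylene C9. C5 and C9 each carry two hydrogens and C6 carries one, so the chain has no substituent other than S2 on C5.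

The aryl group is bonded to S2 through one ring carbon. Its two fluorines stand on the two positions meta to that carbon, and both ortho positions carry hydrogen. The aryl group stays on S2 on both sides of the arrow and has no label of its own among the reacting atoms.

Product, same check. It is a neutral sulfenate ester. S2 now has two neighbours, the aryl ring and O1, and it is no longer drawn as a stereocentre. O1 sits between S2 and C9. C9 is the methylene carbon on oxygen, C6 still carries its one hydrogen, and C5 is the terminal methylene of the double bond. The allyl chain is attached through its opposite end: sulfur held it at C5, oxygen holds it at C9.

Worth keeping in mind for the connectivity: the reacting atoms run as a chain, O1, S2, C5, C6, C9, and the new bond joins the two ends of that chain.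

Counted from the minimum at the reactant end of the path, the energies are electronic, at B3LYP-D3(BJ)/def2-SVP in the gas phase; how far a bond has come is measured by the share made of its change in Wiberg bond order from end to end of the path. 10.4 kcal/mol up to the saddle point, -11.8 kcal/mol from end to end of the path. At the saddle point C9-O1 measures 2.16 Å (bond order 0.30) and C5-S2 measures 2.48 Å (bond order 0.34). There the two forming and breaking bonds have come 45% of their way on the mean; in its class, 43 steps computed alike, the median is 45% and eight of ten lie between 39% and 48%: this step lies inside that span. These steps split at their median reaction energy, -10.6 kcal/mol: the more downhill half has its saddle points at a median of 42%, the other half at 47%: in this class the bonds have come less far at the saddle points of the more downhill steps; this step is of the more downhill half. Its class beside two others computed alike, in the order of their median reaction energies; each gives that median and the median of how far the bonds have come at the saddle points: 357 steps of the kind a 1,3-dipolar cycloaddition of a nitrile sulfide to an alkyne: -75.0 kcal/mol, 18%; this step's own class, 43 steps: -10.6 kcal/mol, 45%; 159 steps of the kind a loss of dihydrogen from a five-membered ring (a 1,4-elimination across the ring): +9.0 kcal/mol, 47%. Eight of ten or more of the steps of this step's class keep within 6 points of its median; allow for as much on a next step of the class; less far the more downhill that next step is. Oxidised sulfur needs a larger basis than def2-SVP. With the geometries unchanged, a better level, ωB97M-V/def2-TZVP, gives this step a barrier of 23.3 kcal/mol and a reaction energy of -1.7 kcal/mol. At ωB97M-V/def2-TZVP the median reaction energy for this step's class would be about -2 kcal/mol in place of -10.6 kcal/mol. At ωB97M-V/def2-TZVP the median reaction energy for the 1,3-dipolar cycloaddition of a nitrile sulfide to an alkyne would be about -83 kcal/mol in place of -75.0 kcal/mol. In solution an allylic sulfoxide is as a rule more stable than its sulfenate, so that rearrangement usually runs slightly uphill.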